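The forecaster saw the drawn structures, the list of bonds that change, the level and the medium, and it saw no number from the calculation. The reaction as drawn is `C=C[C:5](C)=[CH2:1].C[CH:3]([OH:7])[NH2:8]>>[H]/[N:8]=[CH:3]/C.C=C[C:5](C)([OH:7])[CH3:1]`. Partner A is `C[CH:3]([NH2:8])[OH:7]`, which bears C3, H8, O7 and N8, and partner B is `C=C[C:5](=[CH2:1])C`, which bears C1 and C5.

Reading the drawing, N8-H8 breaks and H8-C1 forms, so the hydrogen passes from nitrogen to the methylene end of partner B. C3-O7 breaks and O7-C5 forms, so the hydroxyl group passes to the carbon that carries the methyl and vinyl groups. C3-N8 rises to a double bond and C5-C1 drops to a single bond. The reacting atoms form a ring of six atoms at the transition state.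

The forecaster reasoned that a cyclic transfer with no catalyst would demand a tightly ordered six-atom array. It expected the barrier to carry the cost of that array and of the heavy-atom bonds that would have to break. For the bonds, the forecaster pictured a fairly even transition state. It expected C3-O7 to be stretched past a normal length and still unbroken. It expected the hydrogen to sit roughly midway between N8 and C1. It thought the two sides of the equation should lie close in energy. The forecaster concluded that the transition state should be central.

Now the hydrogen in flight. The optimised structure has H8-C1 at 1.43 Å at the transition state, with H8-C1 at 1.10 Å at the product end of the path as the end point. The blind forecast of 1.45 Å for H8-C1 at the transition state came out 0.02 Å too long, which counts as a hit. The bond it is leaving runs from N8-H8 at 1.02 Å at the reactant end of the path to N8-H8 at 1.27 Å at the transition state.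

Across the ring, the hydroxyl oxygen is passing between two carbons. The path takes the old bond from C3-O7 at 1.44 Å at the reactant end of the path to C3-O7 at 2.02 Å at the transition state. The forecast of 1.95 Å for C3-O7 came out 0.07 Å too short, which counts as a hit. The bond that replaces it shows O7-C5 at 1.96 Å, with O7-C5 at 1.42 Å at the product end of the path as its end point.

By bond order is meant the Wiberg bond order in the IAO basis, by charge the IAO charge, at B3LYP-D3(BJ)/def2-SVP. How far has each bond come? On the forming side, the bond order of H8-C1 at the transition state, 0.41, and that of O7-C5, 0.43, are about the same. On the breaking side, the bond order of N8-H8 at the transition state, 0.48, is larger than that of C3-O7, 0.33. Beside them stand a C3-N8 bond order of 1.54 at the transition state and a C5-C1 bond order of 1.30. As a share of the whole change, H8-C1 has made 42% of its change in bond order, and O7-C5 has made 45% of its change in bond order. For the breaking bonds, N8-H8 has made 47% of its change in bond order, and C3-O7 has made 63% of its change in bond order. Over the ring, on average the four forming and breaking bonds stand at 49% of their change in bond order, and the calculation reports a synchronicity of 0.90 at the transition state. The blind forecast that the transition state would be central holds: the transition state is central.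

Along the path the bonds change in one stage, and along the path N8-H8 and H8-C1 change together. At C5 the charge runs from 0.03 e on C5 at the reactant end of the path to 0.21 e on C5 at the transition state. At C1 it runs from -0.31 e on C1 at the reactant end of the path to -0.51 e on C1 at the transition state.

What does all this cost? The level is M06-2X/def2-TZVP//B3LYP-D3(BJ)/def2-SVP in the gas phase and the energies are given in electronic energy, unless something else is named; a barrier is counted from the separated molecules. For the starting molecules, the gap from the HOMO of partner A to the LUMO of partner B at B3LYP-D3(BJ)/def2-SVP, 5.9 eV, is smaller than the gap from the HOMO of partner B to the LUMO of partner A at B3LYP-D3(BJ)/def2-SVP, 7.5 eV. Pulling the two molecules into their transition-state shapes has its price: the electronic distortion energy of partner B at B3LYP-D3(BJ)/def2-SVP in the gas phase, 24.7 kcal/mol, is smaller than that of partner A, 59.9 kcal/mol. Once distorted, the two partners meet with an electronic interaction energy of -26.3 kcal/mol between the two distorted partners at the transition state at B3LYP-D3(BJ)/def2-SVP in the gas phase. Across the whole step the calculation has a reaction energy in electronic energy between the separate, relaxed molecules of the two sides at M06-2X/def2-TZVP//B3LYP-D3(BJ)/def2-SVP in the gas phase that comes to 1.6 kcal/mol.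

A first figure for the climb is a barrier in electronic energy above the separated molecules at B3LYP-D3(BJ)/def2-SVP in the gas phase that comes to 58.2 kcal/mol. The final figure is a barrier in electronic energy above the separated molecules at M06-2X/def2-TZVP//B3LYP-D3(BJ)/def2-SVP in the gas phase that comes to 69.8 kcal/mol. The blind forecast of 48.0 kcal/mol for the barrier in electronic energy above the separated molecules at M06-2X/def2-TZVP//B3LYP-D3(BJ)/def2-SVP in the gas phase came out 21.8 kcal/mol too low.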